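`[BH3-:6][NH3+:3].C[Si](C)(C)C[CH:4]=[O:7]`

Note to self: start with who sits where. In one partner, boron B6 and nitrogen N3 are joined directly and each carries three hydrogens; B6 bears the formal minus charge and N3 the formal plus. The other partner is an aldehyde. Its carbonyl carbon C4 holds O7 by a double bond, carries one hydrogen and is attached to a methylene group. That methylene carries a trimethylsilyl group, so silicon stands two bonds from C4, with three methyl groups on it. The whole reaction as drawn: `[BH3-:6][NH3+:3].C[Si](C)(C)C[CH:4]=[O:7]>>[BH2:6][NH2:3].C[Si](C)(C)C[CH2:4][OH:7]`.

Now take the labels one at a time. H3 is one of the three hydrogens on N3, and H6 is one of the three on B6. On the right of the arrow, the former H3 stands on O7 and the former H6 stands on C4. Each hydrogen goes to its own end of the carbonyl group: the one from nitrogen to oxygen, the one from boron to carbon. O7 has no hydrogen at the start and one at the end, while C4 has one hydrogen at the start and two at the end, so the aldehyde has become an alcohol. The silicon end of that molecule stays as drawn. B6 and N3 stay joined on both sides of the arrow, now with two hydrogens on each atom, and the formal charges of the start are gone. Every atom on the left is still there on the right. Two bonds break, two bonds form, and the carbon-oxygen double bond drops to a single bond. How high is the pass for this double hydrogen transfer?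

Each number in a solvent rests on single points at the gas-phase geometries, in electronic energy at B3LYP-D3(BJ)/def2-SVP, and is set against the gas phase; the barrier is counted from the complex of the two partners; up to 0.5 kcal/mol counts as about the same. For this double hydrogen transfer the calculation finds a barrier of 16.4 kcal/mol in the gas phase. The conductor-like model raises the barrier by 3.2 kcal/mol in acetonitrile and raises it by 1.8 kcal/mol in toluene. SMD raises the barrier by 4.1 kcal/mol in acetonitrile and raises it by 1.7 kcal/mol in toluene. Between the conductor-like model and SMD the barrier differs most for acetonitrile: by 0.9 kcal/mol, SMD's being the higher. Charges are IAO charges. The named atoms are boron B6, nitrogen N3, the hydrogens H3 and H6, the carbonyl carbon C4 and its oxygen O7: H3-N3 and B6-H6 break, H3-O7 and H6-C4 form, and C4-O7 drops to a single bond. The named atoms bear about as much charge, whatever its sign, at the transition state as at the reactant end of the path. Of every 100 steps computed alike whose named atoms bear about as much charge, signs aside, at the transition state, acetonitrile in the conductor-like model lowers the barrier in 55, leaves it about the same in 33 and raises it in 12: this step is one of the 12 with the higher barrier; in SMD acetonitrile raises this step's barrier.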